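Student: What can I read off this step from its two structures alone?

Tutor: Start on the left, with `C[C:8](=[O:5])[N:6](c1ccncc1)[SiH3:4]`, an amide. N6 carries three groups: a silyl group through Si4, a pyridine ring through the ring carbon opposite the ring nitrogen, and an acetyl group through its carbonyl carbon C8. That carbon bears a methyl group and is double-bonded to O5, which has no other partner. On the right stands `C/[C:8]([O:5][SiH3:4])=[N:6]\c1ccncc1`, a silyl imidate, in which Si4 is bonded to O5. As drawn, from left to right, this step is a 1,3-shift of a silyl group from nitrogen to oxygen.

Now take the bonds one at a time. Si4-O5 is the new bond on the product side, and Si4-N6 is gone. N6-C8 rises to a double bond. C8-O5 drops to a single bond. O5 and N6 are both bonded to C8 and never to each other, and that carbon is the atom between the two ends of the shift. In the product, O5 has two neighbours, Si4 and C8. N6 has two as well, C8 and the ring carbon. Both molecules are neutral as drawn, with no formal charge on any atom.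

Both levels are run on one set of geometries, from B3LYP-D3(BJ)/def2-SVP; electronic energies in the gas phase are used throughout; reaction energies are differences between the reactant and the product, each at its lowest located minimum. At B3LYP/def2-SVP this step's reaction energy is -0.7 kcal/mol; at B3LYP-D3(BJ)/def2-SVP it is 1.4 kcal/mol: the reaction energy shifts by +2.1 kcal/mol; the two levels give the reaction energy opposite signs. Within the class, over 198 counted steps, the shift has its median at +1.9 kcal/mol; +1.0 kcal/mol to +3.6 kcal/mol holds eight of ten; this step, one of those counted, lies inside that span. Given a further step of the class, the estimate of the reaction energy at B3LYP-D3(BJ)/def2-SVP is the value at B3LYP/def2-SVP plus 1.9 kcal/mol; the margin is 1.7 kcal/mol (how far the span above reaches from its median); the margin is on the shift between the two levels alone, not on how accurate either level is. Worked on this step, -0.7 kcal/mol plus 1.9 kcal/mol makes 1.2 kcal/mol; the value computed at B3LYP-D3(BJ)/def2-SVP is 1.4 kcal/mol, a gap of 0.2 kcal/mol, inside the margin.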